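How high is the barrier of this step, when one saddle point seems to carry several different numbers?

Let us go slowly, and start from the drawing: `Cl[C:6]([CH:3]=[CH2:2])=[CH2:7].COC(=O)C[CH:9]=[O:8]>>COC(=O)C[C@H:9]1[CH2:2][CH:3]=[C:6](Cl)[CH2:7][O:8]1`. Chlorine sits on C6, next to the methylene end C7, and C3 carries the other methylene end, C2. In the second partner, C9 is the aldehyde carbon, double-bonded to O8, and the methylene beside it bears the ester group.

The step drawn here, read from left to right, is a hetero-Diels-Alder reaction of a diene with a heterodienophile.

Two bonds form, C2-C9 and C7-O8. C3-C6 rises to a double bond, while C2-C3, C6-C7 and C9-O8 each drop to a single bond. The product has a six-membered ring holding O8.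

The forecaster thought the chlorine on C6 would polarize the diene only mildly. The forecaster reasoned that the ester-bearing methylene would activate the aldehyde a little. The forecaster judged neither effect strong, and it expected an ordinary uncatalysed barrier. The forecaster reasoned that trading a carbon-oxygen pi bond and a carbon-carbon pi bond for two sigma bonds should be clearly downhill. It was thought to give less energy than an all-carbon case because the carbonyl pi bond should be strong.

Now for the height, and one convention before any number: unless the sentence names something else, read every energy as electronic energy at ωB97M-V/def2-TZVP on geometries from B3LYP-D3(BJ)/def2-SVP in the gas phase and every barrier as measured from the separated molecules. The calculation gives a barrier of 25.2 kcal/mol at ωB97M-V/def2-TZVP//B3LYP-D3(BJ)/def2-SVP in the gas phase, in electronic energy, above the separated molecules. The blind forecast of 26.0 kcal/mol for the barrier in electronic energy above the separated molecules at ωB97M-V/def2-TZVP//B3LYP-D3(BJ)/def2-SVP in the gas phase was 0.8 kcal/mol too high, which counts as a hit.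

The saddle point stays the same from here on; what differs is the kind of energy and the zero. Take the kinds one at a time. Next comes a barrier of 27.6 kcal/mol at ωB97M-V/def2-TZVP//B3LYP-D3(BJ)/def2-SVP in the gas phase, in electronic energy with zero-point energy, above the separated molecules.

The enthalpy of activation is the heat taken up at constant pressure in going from the starting molecules to the saddle point. For this step that is a barrier of 26.5 kcal/mol at ωB97M-V/def2-TZVP//B3LYP-D3(BJ)/def2-SVP in the gas phase, in enthalpy, above the separated molecules.

Free energy brings a barrier of 41.8 kcal/mol at ωB97M-V/def2-TZVP//B3LYP-D3(BJ)/def2-SVP in the gas phase, in free energy (harmonic, 1 atm), above the separated molecules. A change of standard state gives a barrier of 39.9 kcal/mol at ωB97M-V/def2-TZVP//B3LYP-D3(BJ)/def2-SVP in the gas phase, in free energy (harmonic, 1 M), above the separated molecules. The treatment of the low modes gives a barrier of 42.1 kcal/mol at ωB97M-V/def2-TZVP//B3LYP-D3(BJ)/def2-SVP in the gas phase, in free energy (low modes after Grimme, 1 atm), above the separated molecules. With both changes in place, the step has a barrier of 40.2 kcal/mol at ωB97M-V/def2-TZVP//B3LYP-D3(BJ)/def2-SVP in the gas phase, in free energy (low modes after Grimme, 1 M), above the separated molecules.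

Now the zero. From the minimum at the reactant end of the path, the saddle point has a barrier of 26.8 kcal/mol at ωB97M-V/def2-TZVP//B3LYP-D3(BJ)/def2-SVP in the gas phase, in electronic energy, above the complex of the two partners. The same minimum, in free energy, gives a barrier of 32.3 kcal/mol at ωB97M-V/def2-TZVP//B3LYP-D3(BJ)/def2-SVP in the gas phase, in free energy (harmonic, 1 atm), above the complex of the two partners.

Last, where the step leads. The step ends with a -22.6 kcal/mol reaction energy at ωB97M-V/def2-TZVP//B3LYP-D3(BJ)/def2-SVP in the gas phase, in electronic energy, between the minima at the two ends of the path. It also carries a -21.2 kcal/mol reaction energy at B3LYP-D3(BJ)/def2-SVP in the gas phase, in electronic energy, between the minima at the two ends of the path. It shows a -30.3 kcal/mol reaction energy at ωB97M-V/def2-TZVP//B3LYP-D3(BJ)/def2-SVP in the gas phase, in electronic energy, between the separate, relaxed molecules of the two sides. The blind forecast of -22.0 kcal/mol for the reaction energy in electronic energy between the separate, relaxed molecules of the two sides at ωB97M-V/def2-TZVP//B3LYP-D3(BJ)/def2-SVP in the gas phase was 8.3 kcal/mol too high.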